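Step to keep straight: `C[C@@H]([N:8](CC=C)C)Cn1c(nc2ccccc12)S.C[CH2:2][Br:9]>>C=CC[N@@+:8](C)([C@H](C)Cn1c(S)nc2ccccc21)[CH2:2]C.[Br-:9]`. N8 carries an allyl group, a methyl group and a stereocentre carbon, and that carbon bears a methyl group and a methylene joined to a ring nitrogen of the thiol-bearing benzimidazole. C2 carries a methyl group and Br9. The drawing shows a displacement of halide from an alkyl halide by a tertiary amine. Reading across the arrow, N8-C2 forms and C2-Br9 breaks in the same step. In the product, N8 carries four carbons and a formal positive charge, and Br9 is a bromide anion.

So what is "the barrier" of this one saddle point? Which kind of energy is meant, how far does the figure move when another kind takes its place, and from which zero is it counted?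

For these notes: barriers start from the separate molecules, in gas-phase electronic energy, save where noted. The neural network potential OrbMol v2 provided energies and geometries. On that convention, the step has a 26.9 kcal/mol barrier above the isolated molecules, in electronic energy. The path was followed from a single starting conformer.

Now change the kind of energy. The treatment of low modes after Grimme places each vibration's entropy between that of a harmonic oscillator and that of a free rotor, the softer the vibration the closer to the rotor, while zero-point energy and enthalpy stay harmonic. With that treatment the step has a 42.4 kcal/mol barrier above the isolated molecules, in free energy (1 atm, 298 K, Grimme's treatment of low modes). Put as a shift, the barrier counted from the separated molecules rises by 15.5 kcal/mol once free energy takes the place of electronic energy.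

Next, the zero of the count. With two partners there are two choices: the molecules held apart, or the substrate and the bromoethane sitting together as one minimum. Taking the second choice, the step has a 31.4 kcal/mol barrier above the partners' complex, in electronic energy. As a gap between the two zeros, the electronic barrier is 4.5 kcal/mol higher from the complex of the two partners than from the isolated molecules. The free-energy counterpart is a 34.4 kcal/mol barrier above the two partners' complex, in free energy. The potential was trained to match ωB97M-V/def2-TZVPD.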